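`CO[C:1](C)=[C:2]=O.FC(F)(F)c1cccc([CH:5]=[O:6])c1`

The terminal ketene carbon C1 carries a methoxy group and a methyl group and is doubly bonded to C2, the central ketene carbon, which is doubly bonded to its own oxygen. The aldehyde carbon C5 carries one hydrogen and a benzene ring and is doubly bonded to O6. On that benzene ring, one ring carbon separates the carbon bearing the aldehyde group from the carbon bearing the trifluoromethyl group. The reaction as drawn is `CO[C:1](C)=[C:2]=O.FC(F)(F)c1cccc([CH:5]=[O:6])c1>>CO[C@:1]1(C)[C:2](=O)[O:6][C@H:5]1c1cccc(C(F)(F)F)c1`. Every atom of the two reactants appears in the product, so the step is an addition. The product contains a four-membered lactone ring. Going round that ring, one passes C1, C2, O6 and C5, and the last of these is bonded back to C1. The new links are therefore C1-C5, between the two carbons, and C2-O6, between the central ketene carbon and the aldehyde oxygen. As drawn, C2 has two neighbours and O6 has one; in the product, C2 has three neighbours and O6 has two. C1 and C5 each have three neighbours in the reactants and four in the product, and both are stereocentres in the product as drawn. The oxygen on C2 keeps its double bond and becomes the carbonyl oxygen of the lactone, while O6 becomes the ring oxygen. The methoxy and methyl groups stay on C1, and the substituted benzene ring stays on C5. Energies are electronic, at B3LYP-D3(BJ)/def2-SVP; the barrier is counted from the complex of the two partners; each number in a solvent rests on single points at the gas-phase geometries and is set against the gas phase; 0.5 kcal/mol or less counts as about the same. For this ring closure the calculation gives a barrier of 18.3 kcal/mol in the gas phase. Acetonitrile lowers the barrier by 0.4 kcal/mol in the conductor-like model and lowers it by 0.3 kcal/mol in SMD: both count as about the same as in the gas phase. Toluene lowers the barrier by 0.1 kcal/mol in the conductor-like model and lowers it by 0.2 kcal/mol in SMD: both count as about the same as in the gas phase. Acetonitrile and toluene leave the barrier about where the other does, 0.3 kcal/mol apart, both in the conductor-like model. The charges are IAO charges. The labelled atoms are the ketene carbons C1 and C2 and the aldehyde atoms C5 and O6: C1-C5 forms, C2-O6 forms, C1-C2 drops to a single bond and C5-O6 drops to a single bond. At the transition state the labelled atoms bear about as much charge, signs aside, as at the reactant end of the path. Of every 100 steps computed alike whose labelled atoms bear about as much charge, signs aside, at the transition state, acetonitrile in the conductor-like model lowers the barrier in 51, leaves it about the same in 33 and raises it in 16: this step is one of the 33 with about the same barrier; in SMD acetonitrile leaves this step's barrier about the same.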